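Two reactions are under discussion, that of the 4-(methoxycarbonyl)phenyl member, `COC(=O)c1ccc(/[N:3]=[CH:6]/[O:5][C:4](C)=O)cc1>>COC(=O)c1ccc([N:3]([CH:6]=[O:5])[C:4](C)=O)cc1`, and that of the 4-acetylphenyl member, `CC(=O)c1ccc(/[N:3]=[CH:6]/[O:5][C:4](C)=O)cc1>>CC(=O)c1ccc([N:3]([C:4](C)=O)[CH:6]=[O:5])cc1`.

One class holds both reactions shown: taken from left to right as drawn, either one is a Mumm rearrangement.

The 4-(methoxycarbonyl)phenyl member and the 4-acetylphenyl member share one reacting chain on a benzene ring. On the left-hand side of each, the ring is bonded to N3, N3 is doubly bonded to C6, C6 carries one hydrogen and is singly bonded to O5, and O5 is bonded to C4, a carbonyl carbon that bears a methyl group. On the right-hand side of each, N3 carries three carbon substituents: the ring, C6 and C4. C6 now belongs to a formyl group, with O5 as its carbonyl oxygen. In both reactions, the bond N3-C4 forms and the bond O5-C4 breaks, while C6-O5 rises to a double bond and C6-N3 drops to a single bond. The one group that is changed is the ring substituent: a methoxycarbonyl group in the 4-(methoxycarbonyl)phenyl member and an acetyl group in the 4-acetylphenyl member. Each joins the ring through its own carbonyl carbon, which bears a methoxy group in the first case and a methyl group in the second. On both sides of each reaction, this group stands on the ring carbon para to the carbon bonded to N3. It therefore sits further off, on none of the atoms whose bonds change and next to none of them, with the ring between it and N3.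

Right-hand side less left-hand side, taken between the reactant and the product, each at its lowest located minimum: that is either member's reaction energy; only the level changes; the reaction energies stay electronic and in the gas phase; the structures of reactants and products were optimised once, at B3LYP-D3(BJ)/def2-SVP, and both levels use them; reaction energies are ranked with their signs, the more negative being the lower, and not ranked at 1.0 kcal/mol or less apart.

At B3LYP-D3(BJ)/def2-SVP the reaction energy of the 4-(methoxycarbonyl)phenyl member is -11.5 kcal/mol and that of the 4-acetylphenyl member -12.4 kcal/mol, 0.9 kcal/mol from each other: no lower member is named.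

The 4-(methoxycarbonyl)phenyl member's reaction energy at ωB97M-V/def2-TZVP amounts to -9.5 kcal/mol, the 4-acetylphenyl member's to -10.9 kcal/mol, so that the 4-acetylphenyl member lies 1.4 kcal/mol lower.

On paper, the 4-acetylphenyl member's reaction forwards and the 4-(methoxycarbonyl)phenyl member's backwards add up to an exchange, whose energy is the 4-acetylphenyl member's reaction energy less the 4-(methoxycarbonyl)phenyl member's.

The step from B3LYP-D3(BJ)/def2-SVP to ωB97M-V/def2-TZVP changes the reaction energy of the 4-(methoxycarbonyl)phenyl member by +2.0 kcal/mol and that of the 4-acetylphenyl member by +1.5 kcal/mol; that takes the difference from -0.9 kcal/mol to -1.4 kcal/mol: a change of 0.5 kcal/mol.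

For this class the count runs over 141 pairs, which draw on 117 reactions: by size, reaction energies shift by 2.3 kcal/mol in the median and differences change by 0.6 kcal/mol; eight in ten differences change by no more than 1.6 kcal/mol; a lower member can be named at B3LYP-D3(BJ)/def2-SVP in 100 pairs: at ωB97M-V/def2-TZVP the same member is lower in 94, the other in 1, and the call is too close in 5; this pair was itself counted for the class.

For one more pair from the class, take the difference as it stands at B3LYP-D3(BJ)/def2-SVP and use that value at ωB97M-V/def2-TZVP: eight pairs out of ten stay within 1.6 kcal/mol; in 94 of the 100 ranked pairs the lower member stays the same; single reaction energies are shifted at least twice as much, 2.3 kcal/mol against 0.6 kcal/mol in the median; the accuracy of either level is not what these counts test.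

The rule, applied to this pair, misses by 0.5 kcal/mol, within the 1.6 kcal/mol allowed; no ranking can be given at B3LYP-D3(BJ)/def2-SVP; at ωB97M-V/def2-TZVP the 4-acetylphenyl member is the lower.

How often such an estimate holds was counted on some computed cases of the class; for further cases it may hold less often.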